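Look at what sits on the reacting atoms in `CC(=O)[C:4]#[N+:3][S-:9].c1coc([C:7]#[N:6])n1>>CC(=O)[c:4]1[n:3][s:9][c:7](-c2ncco2)[n:6]1`. What does C4 carry? An acetyl group, joined directly through its carbonyl carbon, and on its other side C4 is bonded to N3 by a triple bond. N3 bears the formal positive charge. S9, bonded to N3 alone, bears the formal negative charge and carries no other group. So this molecule is a chain of three reacting atoms, C4, N3 and S9, with the acetyl group at its carbon end. What about the partner? Its reacting atoms are the two ends of a cyano group, C7 and N6. N6 is terminal and has C7 as its only neighbour. C7 carries an oxazole ring, attached at the ring carbon that stands between the ring oxygen and the ring nitrogen.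

The step drawn here, read from left to right, is a 1,3-dipolar cycloaddition of a nitrile sulfide to a nitrile.

Which bonds change? Two bonds form: C4-N6 and S9-C7. Read those labels with care: the carbon end of the chain bonds to the nitrogen of the cyano group, and the sulfur end bonds to its carbon. And what of C4-N3 and N6-C7? Each is drawn as a triple bond on the left and as a ring bond on the right. How many atoms does each partner bring to the new ring? Three from the chain, two from the cyano group. Walk around the product and you meet C4, N3, S9, C7 and N6, then C4 again: a five-membered ring. The formal charges on N3 and S9 are gone from the drawing. C4 now has three neighbours: N3, N6 and the acetyl carbon. C7 has three as well: S9, N6 and the oxazole ring. S9 has two, N3 and C7. N6 stands between the two ring carbons that carry the groups. The acetyl group and the oxazole ring appear unchanged on both sides of the arrow.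

How far a bond has come means the share that it has made of its change in Wiberg bond order between the path's two ends; energies are electronic, at B3LYP-D3(BJ)/def2-SVP, in the gas phase, counted from the complex of the two partners. 9.1 kcal/mol up to the saddle point, -49.1 kcal/mol from end to end of the path. The saddle point has C4-N6 at 2.21 Å (bond order 0.23) and S9-C7 at 2.54 Å (bond order 0.26). On the mean the two forming bonds have come 20% of their way at the saddle point; the 55 steps of its class computed alike show a median of 20%, eight of ten between 17% and 22%: this step lies inside that span. These steps split at their median reaction energy, -51.7 kcal/mol: the more downhill half has its saddle points at a median of 18%, the other half at 21%: in this class the bonds have come less far at the saddle points of the more downhill steps; this step is of the less downhill half. Three classes computed alike, in the order of their median reaction energies, each with that median and with the median of how far the bonds have come at its saddle points: this step's class, 55 steps: -51.7 kcal/mol, 20%; a 1,3-dipolar cycloaddition of a nitrile oxide to a carbonyl group, 50 steps: -28.4 kcal/mol, 30%; a 1,3-silyl shift of an allylsilane, 146 steps: +4.1 kcal/mol, 51%. Eight of ten or more of the steps of this step's class keep within 3 points of its median; allow for as much on a next step of the class; less far the more downhill that next step is. B3LYP-D3(BJ)/def2-SVP puts this step's reaction energy too high: on the same geometries ωB97M-V/def2-TZVP gives -57.9 kcal/mol. At ωB97M-V/def2-TZVP the median reaction energy for this step's class would be about -60 kcal/mol in place of -51.7 kcal/mol. At ωB97M-V/def2-TZVP the median reaction energy for the 1,3-dipolar cycloaddition of a nitrile oxide to a carbonyl group would be about -38 kcal/mol in place of -28.4 kcal/mol.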